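In `CC(C)CCC[S@H+:5][SiH2-:9]>>CC(C)CCC[S:5][SiH3:9]`, Si9-H5 is the bond to be made and S5-H5 the bond to be broken.

As drawn, from left to right, this step is a shift of a hydrogen from sulfur to silicon in the Lewis adduct of a silylene with a single thiol molecule, the second half of the insertion into the S-H bond, computed in the gas phase.

What is each molecule? The reactant is one molecule, a branched chain of six carbons that ends in sulfur S5, with silicon Si9 attached to S5. The product is also one molecule, a neutral sulfide of the same chain that bears a silyl group at S5.

Where do the formal charges stand? As drawn, the reactant has a positive charge on S5 and a negative charge on Si9, and the molecule as a whole is neutral. The product is drawn with a formal charge on neither atom.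

What does the drawing mark at S5? On the left, S5 has three different substituents and a defined configuration. On the right, S5 has two substituents and the mark is gone.

How do the hydrogens stand? On the left, H5 is the one hydrogen on S5, and Si9 carries two others. On the right, H5 is one of three hydrogens on Si9.

In this class one molecule becomes another; for both reaction energies the reactant side's energy is taken off the product side's: a difference between the reactant and the product, each at its lowest located minimum; the geometries, the harmonic frequencies and the energies all come from one level, B3LYP-D3(BJ)/def2-SVP in the gas phase.

This step has an electronic reaction energy of -43.3 kcal/mol; with zero-point energy it stands at -42.5 kcal/mol: a correction of +0.8 kcal/mol.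

Zero-point energy is what vibrations hold even at absolute zero, and the correction is its change from the reactant side to the product side; the number of molecules stays the same, so no free motion is traded for vibration: the correction comes from vibrations that have grown stiffer or softer.

Whatever the class, over 17,607 computed steps in which one molecule becomes another, the largest with 26 non-hydrogen atoms, the corrections centre on a median of 0.0 kcal/mol, with four in five between -0.9 kcal/mol and +1.9 kcal/mol; for any such step of a class not counted here the rule by the count of molecules lets the electronic reaction energy stand as the estimate; margin 1.9 kcal/mol.

+0.8 kcal/mol is the median correction of 141 counted steps of this one class; four in five of them lie from +0.7 kcal/mol to +1.0 kcal/mol; this step lies inside that range.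

To estimate the reaction energy with zero-point energy of a further step of this class, add 0.8 kcal/mol to its electronic reaction energy and allow a margin of 0.2 kcal/mol (how far that range reaches from its median: at least four in five of the counted steps stay within that margin); the margins told here describe the correction's spread, not the reaction energy's accuracy.

Worked on this step, the rule by the count of molecules keeps -43.3 kcal/mol; the calculation has -42.5 kcal/mol; the two lie 0.8 kcal/mol apart, inside the count's margin of 1.9 kcal/mol.

The class's rule on this step: -43.3 kcal/mol plus 0.8 kcal/mol gives -42.5 kcal/mol, which is the computed value to the tenth; the nearer estimate is the class's.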